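Which bonds have to be made, and which broken? Read them off the reaction as drawn: `C[C:6]#[N+:8][CH-:3][C:7](C1CCCC1)=[CH2:9]>>C[C:6]1=[N:8][CH:3]=[C:7](C2CCCC2)[CH2:9]1`. As drawn, from left to right, this step is a 1,5-electrocyclisation of a C-vinyl nitrile ylide. One bond is new, C6-C9, and it joins the two ends of the open chain. Does any pair of atoms lose its bond altogether? No, the drawing marks no such bond; the other changes are changes of bond type between atoms that stay joined.

What is the molecule on the left? It is an open chain with two formal charges, plus on N8 and minus on C3. C6 is triple-bonded to N8 and carries a methyl group. C3 carries one hydrogen. C7 carries a cyclopentyl group and is double-bonded to C9, a methylene end.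

And the molecule on the right? It is a neutral five-membered ring holding one nitrogen and two double bonds, one between carbon and nitrogen and the other between two carbons.

Now take the drawn bonds one at a time. C6-N8 is triple on the left and double on the right. C3-C7 rises to a double bond. C7-C9 drops to a single bond. Where have the charges gone? On the right, N8 and C3 both stand with a formal charge of zero.

Both reaction energies are differences between the reactant and the product, each at its lowest located minimum, product side less reactant side; geometries, harmonic frequencies and energies are all computed at B3LYP-D3(BJ)/def2-SVP in the gas phase; in this class one molecule becomes another. This step's reaction energy: -41.0 kcal/mol in electronic energy, -39.4 kcal/mol with zero-point energy; the correction is +1.6 kcal/mol. Every vibration keeps some energy even at absolute zero, its zero-point energy; the number of molecules stays the same, so no free motion is traded for vibration: the correction comes from vibrations that have grown stiffer or softer. Leaving the class aside and counting all 14,077 computed steps in which one molecule becomes another, none larger than 26 non-hydrogen atoms, the middle one of the corrections is 0.0 kcal/mol; four in five stay between -0.9 kcal/mol and +1.8 kcal/mol; for any such step of a class not counted here the electronic reaction energy stands as the estimate; margin 1.8 kcal/mol. For the 99 steps counted in this class alone the correction has a median of +1.9 kcal/mol and spans +1.6 kcal/mol to +2.1 kcal/mol in four cases of five; this step's own correction lies at the lower end of that range. On a further step of the class the estimate of the reaction energy with zero-point energy is its electronic reaction energy plus 1.9 kcal/mol, give or take 0.3 kcal/mol, as far as that range reaches from the median; what the margin covers is the correction's spread, not the error of a reaction energy. On this step the coarser rule adds nothing: -41.0 kcal/mol against -39.4 kcal/mol computed, 1.6 kcal/mol apart, inside the coarser rule's margin of 1.8 kcal/mol. With the class's median instead, -41.0 kcal/mol plus 1.9 kcal/mol makes -39.1 kcal/mol, 0.3 kcal/mol away from the computed -39.4 kcal/mol, inside the class's margin of 0.3 kcal/mol; of the two the class's rule lands nearer. With the geometries unchanged, a better level, ωB97M-V/def2-TZVP, gives this step an electronic reaction energy of -49.9 kcal/mol.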